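`C[C+]([CH:1]=[CH2:3])/[CH:4]=[CH:2]/C(C)(C)C`

The bonds at stake are C3-C2, C3-C1 and C4-C2, in the reaction `C[C+]([CH:1]=[CH2:3])/[CH:4]=[CH:2]/C(C)(C)C>>CC1=[CH:4][C@H:2](C(C)(C)C)[CH2:3][CH+:1]1`. C3-C2 has to be made, and it is the one bond that forms. C3-C1 and C4-C2 are the two double bonds of the open chain, and each drops to a single bond. As drawn, from left to right, this step is a 4 pi electrocyclic ring closure of a pentadienyl cation. The reactant, `[CH2:3]=[CH:1][C+](C)/[CH:4]=[CH:2]/C(C)(C)C`, is an open-chain cation whose five chain carbons run in the order C3, C1, an unlabelled central carbon, C4, C2. The central carbon carries the formal positive charge and a methyl group. C3 is a methylene end, and among the carbons it is bonded to C1 alone. C1 bears one hydrogen and is bonded to the central carbon. C4 also bears one hydrogen and is bonded to the central carbon from the other side. C2, the opposite chain end, bears one hydrogen and a tert-butyl group. The new bond C3-C2 therefore joins a methylene end to a chain end that carries a tert-butyl group. The double bond C4-C2 is drawn trans, with the central carbon and the tert-butyl group across it from each other. The product, `CC1=[CH:4][C@H:2](C(C)(C)C)[CH2:3][CH+:1]1`, is a cyclopentene cation, and its ring is made of five carbon atoms. In this ring C3 stands between C1 and C2 and is still a methylene group. C2 now has four single bonds, to C3, C4, its hydrogen and the tert-butyl group, and it is drawn with a defined configuration. C4 keeps its hydrogen and is drawn with a double bond to the central carbon, which keeps its methyl group. The formal positive charge is drawn on C1, which keeps its hydrogen and is bonded to C3 and to the central carbon. The methyl-bearing carbon thus stands between C1 and C4 in the ring. A bond's progress is the share made of its change in Wiberg bond order from end to end of the path; the energies, electronic, in the gas phase, at B3LYP-D3(BJ)/def2-SVP, count from the minimum at the reactant end of the path. 9.7 kcal/mol is the barrier, -10.0 kcal/mol the reaction energy. The saddle point in numbers: C3-C2 2.13 Å (bond order 0.41). The 55 steps of its class, computed alike, have a median of 29% for how far the forming bond has come at the saddle point, and eight of ten lie between 20% and 44%; here it is 37%: this step lies inside that span. Up to a reaction energy of -19.9 kcal/mol, their median, these steps make up the more downhill half, with saddle points at a median of 26%; the other half at 40%: in this class the bonds have come less far at the saddle points of the more downhill steps; this step is of the less downhill half. The 116 classes computed alike, cut in three by their median reaction energies: in the most downhill third (-107.7 kcal/mol to -31.9 kcal/mol) the classes' saddle points lie at a median of 27%, in the middle third at 40%, in the third at the uphill end (-6.0 kcal/mol to +37.8 kcal/mol) at 51%; this step's class, at -19.9 kcal/mol, is of the middle third; for related steps textbooks know this direction, the more downhill the earlier the saddle point, as the Hammond postulate. Eight of ten or more of the steps of this step's class keep within 15 points of its median; allow for as much on a next step of the class; less far the more downhill that next step is.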